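`Cl[C:6]([CH:9]=[CH2:2])=[CH2:4].O=C/[CH:7]=[CH:1]/C(F)(F)F`

Student: How high is the barrier for this cycloaddition, and how does the number depend on the level at which the energy is evaluated?

Tutor: Look at the bonds to begin with. C2-C7 forms and C4-C1 forms; those are the two new bonds. C2-C9 drops to a single bond, C6-C4 drops to a single bond and C7-C1 drops to a single bond, while C9-C6 rises to a double bond. Nothing breaks outright. The diene is `Cl[C:6]([CH:9]=[CH2:2])=[CH2:4]`, with the chlorine on C6 and the two methylene ends C2 and C4. Its partner is `O=C/[CH:7]=[CH:1]/C(F)(F)F`, where C7 bears the aldehyde group and C1 bears the trifluoromethyl group. C2 joins C7 and C4 joins C1, so a ring closes, and the result is the cyclohexene `O=C[C@@H:7]1[CH2:2][CH:9]=[C:6](Cl)[CH2:4][C@H:1]1C(F)(F)F`. At the saddle point the reacting atoms form a ring of six atoms; the approach is endo and the diene is s-cis.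

The saddle point and the minima on both sides were optimised at B3LYP-D3(BJ)/def2-SVP in the gas phase. All other levels are single points on those structures. Two questions are open. What does each change of level do to the barrier? And how high is the barrier at each level?

A convention comes ahead of any energy: barriers are counted from the separated molecules; unless something else is named they are given in electronic energy, in the gas phase, at B3LYP-D3(BJ)/def2-SVP.

Take the shifts in turn, starting with the same basis set and the dispersion term left out: going from B3LYP-D3(BJ)/def2-SVP to B3LYP/def2-SVP//B3LYP-D3(BJ)/def2-SVP, in electronic energy in the gas phase, raises the barrier, counted from the separated molecules, by 10.5 kcal/mol. Keeping the dispersion term and changing the basis set is the next case, where going from B3LYP-D3(BJ)/def2-SVP to B3LYP-D3(BJ)/def2-TZVP//B3LYP-D3(BJ)/def2-SVP, in electronic energy in the gas phase, raises the barrier, counted from the separated molecules, by 5.1 kcal/mol. Then come the two remaining levels. For one of them, going from B3LYP-D3(BJ)/def2-SVP to M06-2X/6-311+G(d,p)//B3LYP-D3(BJ)/def2-SVP, in electronic energy in the gas phase, raises the barrier, counted from the separated molecules, by 4.5 kcal/mol. For the other, going from B3LYP-D3(BJ)/def2-SVP to ωB97X-D/6-311+G(d,p)//B3LYP-D3(BJ)/def2-SVP, in electronic energy in the gas phase, raises the barrier, counted from the separated molecules, by 6.9 kcal/mol.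

Now the barriers themselves, in the same order. At the geometry's own level the calculation finds a 6.8 kcal/mol barrier in electronic energy above the separated molecules at B3LYP-D3(BJ)/def2-SVP in the gas phase. With the dispersion term left out the result is a 17.3 kcal/mol barrier in electronic energy above the separated molecules at B3LYP/def2-SVP//B3LYP-D3(BJ)/def2-SVP in the gas phase. The triple-zeta single point yields an 11.9 kcal/mol barrier in electronic energy above the separated molecules at B3LYP-D3(BJ)/def2-TZVP//B3LYP-D3(BJ)/def2-SVP in the gas phase. Next stands an 11.3 kcal/mol barrier in electronic energy above the separated molecules at M06-2X/6-311+G(d,p)//B3LYP-D3(BJ)/def2-SVP in the gas phase. The remaining level gives a 13.7 kcal/mol barrier in electronic energy above the separated molecules at ωB97X-D/6-311+G(d,p)//B3LYP-D3(BJ)/def2-SVP in the gas phase.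

You may also ask what the reaction energy is for the same five levels. The geometry's own level has a reaction energy of -50.5 kcal/mol in electronic energy between the separate, relaxed molecules of the two sides at B3LYP-D3(BJ)/def2-SVP in the gas phase. Then comes a reaction energy of -41.1 kcal/mol in electronic energy between the separate, relaxed molecules of the two sides at B3LYP/def2-SVP//B3LYP-D3(BJ)/def2-SVP in the gas phase. The triple-zeta single point has a reaction energy of -40.7 kcal/mol in electronic energy between the separate, relaxed molecules of the two sides at B3LYP-D3(BJ)/def2-TZVP//B3LYP-D3(BJ)/def2-SVP in the gas phase. After it stands a reaction energy of -51.8 kcal/mol in electronic energy between the separate, relaxed molecules of the two sides at M06-2X/6-311+G(d,p)//B3LYP-D3(BJ)/def2-SVP in the gas phase. The series closes with a reaction energy of -51.8 kcal/mol in electronic energy between the separate, relaxed molecules of the two sides at ωB97X-D/6-311+G(d,p)//B3LYP-D3(BJ)/def2-SVP in the gas phase.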